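How high is the barrier when this nitrile oxide meets this aldehyde, `C=C[C:4]#[N+:5][O-:6].CO[C@@H](C)[CH:3]=[O:9]>>C=C[C:4]1=[N:5][O:6][C@H:3]([C@H](C)OC)[O:9]1`?

Let us start with what the drawing shows at the reacting atoms. C4 carries a vinyl group and is joined by a triple bond to N5, which bears a formal positive charge. N5 also holds O6, which bears a formal negative charge, so the chain C4, N5, O6 runs through three atoms with the vinyl group at its carbon end. In the second molecule, C3 is the aldehyde carbon: it bears one hydrogen and a double bond to O9. Next to C3 stands a stereocentre, a carbon with a methoxy group, a methyl group and a hydrogen.

As drawn, from left to right, this step is a 1,3-dipolar cycloaddition of a nitrile oxide to a carbonyl group.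

Now take the changes one at a time. Two bonds form, and each joins an atom of one molecule to an atom of the other. C4-O9 forms, a new bond from the carbon of the nitrile oxide to the carbonyl oxygen. O6-C3 forms, a new bond from the oxygen end of the nitrile oxide to the aldehyde carbon. In the same step, O9-C3 drops to a single bond, and C4-N5 drops from a triple bond to a double bond.

What is new in the product is a five-membered ring of C3, O9, C4, N5 and O6, with no formal charge on N5 or O6. C4 now bears O9 beside its vinyl group and its double bond to N5. C3 now bears two oxygens, O6 and O9, along with its hydrogen and the carbon with the methoxy group. C3 is thereby a new stereocentre, drawn with a defined configuration.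

Both barriers count from the separated molecules, at B3LYP-D3(BJ)/def2-SVP, with geometries and harmonic frequencies of that level, as ideal gases at 298.15 K and 1 atm each; in this class two molecules meet at the saddle point. From electronic to Gibbs free energy a barrier adds three changes: zero-point energy, thermal enthalpy, and entropy times minus the temperature. A correction of +14.6 kcal/mol leads from 7.8 kcal/mol in electronic energy to 22.4 kcal/mol in free energy. The entropy term alone comes to +13.7 kcal/mol: at the saddle point two molecules move as one unit, and free motion has turned into vibration. Over 47 counted reactions of the class: a median of +13.7 kcal/mol, +12.7 kcal/mol to +14.8 kcal/mol for four in five; here it lies inside that range. Adding 13.7 kcal/mol to the electronic barrier of each of these reactions gave the one in free energy to within 1.1 kcal/mol in at least four cases in five: the margin to keep. 7.8 kcal/mol plus 13.7 kcal/mol makes 21.5 kcal/mol; computed: 22.4 kcal/mol; the gap, 0.9 kcal/mol, lies inside the margin.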